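`C=CC[N+:1](=[CH2:7])[O-:8].C1C[CH:3]=[CH:5]O1>>C=CC[N:1]1[CH2:7][C@@H:3]2CCO[C@@H:5]2[O:8]1`

`COC(=O)C[N+:1](=[CH2:7])[O-:8].C1C[CH:3]=[CH:5]O1>>COC(=O)C[N:1]1[CH2:7][C@H:3]2CCO[C@H:5]2[O:8]1`

The pair shown is made of two reactions of a single class: each time, from left to right as drawn, a 1,3-dipolar cycloaddition of a nitrone to an alkene.

Same in both members: one partner on the left-hand side is a five-membered ring with one oxygen, and that oxygen is bonded to C5, which carries a double bond to C3. The other left-hand partner is the nitrone: N1 has a double bond to C7, a single bond to O8 and a positive formal charge, and O8 has the negative formal charge. Two separate molecules on the left, then, and one on the right. The right-hand side is a pair of fused rings: a new five-membered ring runs N1, C7, C3, C5, O8 and shares C3-C5 with the oxygen ring. New bonds, the same in both: C7-C3 forms and O8-C5 forms. C7-N1 drops to a single bond, C3-C5 drops to a single bond, and the two formal charges are gone. The one thing that changes between members is the group on N1: allyl in the allyl member, (methoxycarbonyl)methyl in the (methoxycarbonyl)methyl member. On each side it sits directly on N1, an atom whose bonds change. One methylene carbon separates N1 from the allyl carbon-carbon double bond in the one, and from the ester group in the other.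

Two reaction energies within 1.0 kcal/mol of each other are too close to call; otherwise the more negative one is named as the lower; the structures of reactants and products were optimised once, at B3LYP-D3(BJ)/def2-SVP, and both levels use them; only the level changes; the reaction energies stay electronic and in the gas phase; one definition serves both members: right-hand side less left-hand side, taken between the separate, relaxed molecules of the two sides.

At B3LYP-D3(BJ)/def2-SVP the reaction energy of the allyl member is -37.5 kcal/mol and that of the (methoxycarbonyl)methyl member -41.2 kcal/mol; the (methoxycarbonyl)methyl member's reaction energy is the lower of the two, by 3.7 kcal/mol.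

For the reaction energy at B3LYP-D3(BJ)/def2-TZVP the calculation returns -30.4 kcal/mol for the allyl member and -31.7 kcal/mol for the (methoxycarbonyl)methyl member; the two differ by 1.3 kcal/mol, with the (methoxycarbonyl)methyl member the lower.

The (methoxycarbonyl)methyl member's reaction energy less the allyl member's equals the energy of an exchange on paper, in which the (methoxycarbonyl)methyl member's reaction runs forwards and the allyl member's backwards.

The step from B3LYP-D3(BJ)/def2-SVP to B3LYP-D3(BJ)/def2-TZVP changes the reaction energy of the allyl member by +7.1 kcal/mol and that of the (methoxycarbonyl)methyl member by +9.5 kcal/mol; with its sign, the difference is -3.7 kcal/mol before and -1.3 kcal/mol after the change, 2.4 kcal/mol apart.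

For this class the count runs over 542 pairs, which draw on 654 reactions: a reaction energy shifts by 7.4 kcal/mol in the median, a difference by 0.6 kcal/mol (sizes only); eight in ten differences change by 1.2 kcal/mol at most; a lower member can be named at B3LYP-D3(BJ)/def2-SVP in 389 pairs: at B3LYP-D3(BJ)/def2-TZVP the same member is lower in 358, the other in none, and the call is too close in 31; the pairs counted for the class include this pair.

Looking ahead to the next pair of this class, the difference at B3LYP-D3(BJ)/def2-TZVP can be put equal to the one at B3LYP-D3(BJ)/def2-SVP, a rule that is off by 1.2 kcal/mol or less eight times out of ten; the ranking is kept in 358 of 389 ranked pairs; one reaction energy alone shifts by 7.4 kcal/mol in the median, at least double the 0.6 kcal/mol of a difference; whether either level is right in itself, these counts do not say.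

Carried over unchanged, this pair's difference would be off by 2.4 kcal/mol, outside the 1.2 kcal/mol allowed; and the (methoxycarbonyl)methyl member keeps the lower reaction energy from B3LYP-D3(BJ)/def2-SVP to B3LYP-D3(BJ)/def2-TZVP.

How often such an estimate holds was counted on some computed cases of the class; for further cases it may hold less often.

The reaction energies are better taken from ωB97M-V/def2-TZVP, which on the same geometries gives -41.4 kcal/mol for the allyl member and -42.4 kcal/mol for the (methoxycarbonyl)methyl member.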